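At the reactant end of the path nothing has happened yet, and two separate molecules lie next to each other. One is `COC(=O)[N-:5][N+:7](C)=[CH2:1]`: a nitrogen with a formal negative charge, N5, carries a methyl carbamate group and is bonded to N7, which bears a methyl group, a formal positive charge and a double bond to the methylene carbon C1. The other is `N#CC[CH:4]=[CH2:9]`, a terminal alkene whose inner carbon C4 holds a cyanomethyl side chain and whose outer carbon C9 is a plain methylene end.

The product is `COC(=O)[N:5]1[N:7](C)[CH2:1][C@@H:4](CC#N)[CH2:9]1`, a saturated five-membered ring with two neighbouring nitrogens. Reading the two drawings against each other gives the list of changes. C1-C4 forms. N5-C9 forms. C1-N7 drops to a single bond, and C4-C9 drops to a single bond as well. The side chain ends up on the ring carbon next to C1, and the carbamate nitrogen ends up joined to the former methylene end of the alkene. The transition state has the endo shape.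

That leaves the questions a chemist wants settled. Is there any stopping place between the two molecules and the ring? Where on the way does the transition state lie? Which of the two new bonds has come further there? How high is the climb?

Two conventions are needed for the walk along the path. For every number that follows, energies are given in electronic energy at B3LYP-D3(BJ)/def2-SVP in the gas phase, unless something else is named, and a barrier is counted from the complex of the two partners. And by bond order is meant the Wiberg bond order in the IAO basis, by charge the IAO charge.

The place to look near the start is the pair of gaps that have to close, the one between C1 and C4 and the one between N5 and C9. The calculation finds that at 4% of the stretch of the path in which the bonds change the electronic energy at B3LYP-D3(BJ)/def2-SVP in the gas phase is 3.0 kcal/mol above the complex of the two partners, with C1-C4 at 2.81 Å (bond order 0.07), N5-C9 at 2.52 Å (0.09).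

The next thing to look at is the top of the hill. On its position, the transition state lies at 44% of the stretch of the path in which the bonds change. Judged by how far the bond changes have come, the transition state is early. As for the two new bonds there, C1-C4 and N5-C9 are about equally far along at the transition state.

How tall is that hill? The path's own level yields a barrier in electronic energy above the complex of the two partners at B3LYP-D3(BJ)/def2-SVP in the gas phase that comes to 8.5 kcal/mol. A second energy evaluation on the same geometries gives a barrier in electronic energy above the complex of the two partners at ωB97M-V/def2-TZVP//B3LYP-D3(BJ)/def2-SVP in the gas phase that comes to 12.2 kcal/mol.

Past the top, each new bond has a midpoint of its own to note. In the computed bond orders, C1-C4 reaches half of its change at 55% of the stretch of the path in which the bonds change. Likewise, N5-C9 reaches half of its change at 58% of that stretch. On the question of a stopping place, the path runs in one stage.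

What remains is the product end, where the same two contacts are now ring bonds and the energy is worth a look again. In the computed path, at 97% of the stretch of the path in which the bonds change the electronic energy at B3LYP-D3(BJ)/def2-SVP in the gas phase is 27.1 kcal/mol below the complex of the two partners, with C1-C4 at 1.62 Å (bond order 0.94), N5-C9 at 1.63 Å (0.89).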